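`COC(=O)[C@H:4]1[CH2:7][C@@H:11]2[CH:9]=[CH:8][C@H:6]1[CH:5]=[CH:2]2`

Straight off the drawing: the methyl ester group hangs on C4, which carries one hydrogen and is bonded to the ring methylene C7, and the whole reaction is `COC(=O)[C@H:4]1[CH2:7][C@@H:11]2[CH:9]=[CH:8][C@H:6]1[CH:5]=[CH:2]2>>COC(=O)[CH:4]=[CH2:7].[cH:11]1[cH:9][cH:8][cH:6][cH:5][cH:2]1`. The step drawn here, read from left to right, is a retro-Diels-Alder loss of an alkene from a bicyclooctadiene to an arene. The reactant is a bicyclic diene with C6 and C11 as its two bridgeheads, each carrying one hydrogen. Three bridges link them: the saturated one through C4 and C7, one holding the C9-C8 double bond, and one holding the C5-C2 double bond. C4 is attached to C6, and C7 is attached to C11. On the product side, C11-C7 and C6-C4 are gone, and these are the two bonds that break. No new bond links atoms that were unbonded in the reactant. The saturated bridge comes off as methyl acrylate: C4-C7 rises to a double bond, with the ester group on C4 and C7 as the methylene end. The other product is benzene, with a ring made up of C11, C9, C8, C6, C5 and C2. In that ring, C11-C9, C11-C2, C8-C6 and C6-C5 gain double-bond character, while C9-C8 and C5-C2, drawn double in the reactant, become ring bonds of benzene. All energies are electronic energies in the gas phase; each reaction energy is taken between the separate, relaxed molecules of the two sides; one set of geometries, optimised at B3LYP-D3(BJ)/def2-SVP, serves both levels. For this step the calculation gives a reaction energy of -5.9 kcal/mol at B3LYP-D3(BJ)/def2-SVP and of -1.2 kcal/mol at ωB97M-V/def2-TZVP; that is a shift of +4.7 kcal/mol. Over 149 counted steps of this class, the same change of level shifts the reaction energy by +3.6 kcal/mol in the median, by +2.4 kcal/mol to +5.3 kcal/mol in eight of ten; among those counted, this step lies inside that span. As to a further step of the class, its reaction energy at B3LYP-D3(BJ)/def2-SVP plus 3.6 kcal/mol stands for the one at ωB97M-V/def2-TZVP; 1.7 kcal/mol is the margin, as far as that span reaches from the median; the margin tells how well the one level can stand in for the other in this class, not how accurate either is. This step by the rule: -5.9 kcal/mol plus 3.6 kcal/mol comes to -2.3 kcal/mol; the value computed at ωB97M-V/def2-TZVP is -1.2 kcal/mol, a gap of 1.1 kcal/mol, inside the margin.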